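The structures as drawn come first: `C[C:7](=[O:6])[CH:3]=[C:1]=[O:8].COC(OC)[C:9](C)=[O:10]>>COC(OC)[C@:9]1(C)[O:6][C:7](C)=[CH:3][C:1](=[O:8])[O:10]1`. On one partner the carbonyl carbon C7 carries a methyl group and O6, and its neighbour C3 bears one hydrogen and is double-bonded to C1, the ketene carbon that holds O8. On the other partner the carbonyl carbon C9 carries O10, a methyl group and a dimethoxymethyl group. Two new bonds appear, O6-C9 and C1-O10. C9-O10 drops to a single bond, and so does O6-C7. C7-C3 rises to a double bond, and C3-C1 drops to a single bond. The product `COC(OC)[C@@]1(C)OC(=O)C=C(C)O1` holds a six-membered ring. The step drawn here, read from left to right, is a [4+2] cycloaddition of an alpha-oxoketene with a carbonyl compound to a 1,3-dioxin-4-one.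

How high is the saddle point on the way to that ring? In which kind of energy, and from which starting point, is its height quoted? Throughout, unless something else is named, an energy here is an electronic energy at ωB97M-V/def2-TZVP on geometries from B3LYP-D3(BJ)/def2-SVP in the gas phase, and a barrier is counted from the separated molecules. On this footing the calculation assigns the step a barrier of 3.7 kcal/mol in electronic energy above the separated molecules at ωB97M-V/def2-TZVP//B3LYP-D3(BJ)/def2-SVP in the gas phase.

The kinds of energy can now be taken in turn, beginning with the vibrational ground state. Zero-point energy enters next, and the step shows a barrier of 5.1 kcal/mol in electronic energy with zero-point energy above the separated molecules at ωB97M-V/def2-TZVP//B3LYP-D3(BJ)/def2-SVP in the gas phase. Going from electronic energy to electronic energy with zero-point energy at B3LYP-D3(BJ)/def2-SVP in the gas phase raises the barrier, counted from the separated molecules, by 1.4 kcal/mol. The enthalpy of activation is the heat content of the saddle point minus that of the starting molecules, with zero-point and thermal energy included. The step has a barrier of 4.7 kcal/mol in enthalpy above the separated molecules at ωB97M-V/def2-TZVP//B3LYP-D3(BJ)/def2-SVP in the gas phase. Going from electronic energy to enthalpy at B3LYP-D3(BJ)/def2-SVP in the gas phase moves the barrier, counted from the separated molecules, by 1.0 kcal/mol, which counts as about the same.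

Free energy is the next kind on the way, and the calculation yields a barrier of 18.0 kcal/mol in free energy (harmonic, 1 atm) above the separated molecules at ωB97M-V/def2-TZVP//B3LYP-D3(BJ)/def2-SVP in the gas phase. Going from electronic energy to free energy (harmonic, 1 atm) at B3LYP-D3(BJ)/def2-SVP in the gas phase raises the barrier, counted from the separated molecules, by 14.2 kcal/mol. A separate handling of the low vibrational modes gives a barrier of 19.0 kcal/mol in free energy (low modes after Grimme, 1 atm) above the separated molecules at ωB97M-V/def2-TZVP//B3LYP-D3(BJ)/def2-SVP in the gas phase. The standard state remains to be changed. The step then has a barrier of 16.1 kcal/mol in free energy (harmonic, 1 M) above the separated molecules at ωB97M-V/def2-TZVP//B3LYP-D3(BJ)/def2-SVP in the gas phase, and with the low modes handled separately it has a barrier of 17.1 kcal/mol in free energy (low modes after Grimme, 1 M) above the separated molecules at ωB97M-V/def2-TZVP//B3LYP-D3(BJ)/def2-SVP in the gas phase.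

Every figure so far takes the separated molecules as its zero. The same saddle point also stands at a barrier of 11.0 kcal/mol in electronic energy above the complex of the two partners at ωB97M-V/def2-TZVP//B3LYP-D3(BJ)/def2-SVP in the gas phase. In free energy the step shows a barrier of 13.1 kcal/mol in free energy (harmonic, 1 M) above the complex of the two partners at ωB97M-V/def2-TZVP//B3LYP-D3(BJ)/def2-SVP in the gas phase. How far apart do the two zeros lie? Counted from the complex of the two partners the barrier in electronic energy at B3LYP-D3(BJ)/def2-SVP in the gas phase is 9.8 kcal/mol higher than counted from the separated molecules. The depth of the complex is no sharp number here: in a double-zeta basis close partners borrow each other's basis functions, and that lowers both the complex and the transition state by a few kcal/mol against the separated molecules.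

Where does the step lead? The path has a reaction energy of -21.2 kcal/mol in electronic energy between the minima at the two ends of the path at B3LYP-D3(BJ)/def2-SVP in the gas phase. It also has a reaction energy of -21.9 kcal/mol in electronic energy between the minima at the two ends of the path at ωB97M-V/def2-TZVP//B3LYP-D3(BJ)/def2-SVP in the gas phase.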